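Which bonds change when this ketone gives up its nitrogen, and what can be said of the barrier of such a step?

Start from the drawing: `CN(C)C(=O)C[CH2:4][C:3](=O)[CH:9]=[N+:7]=[N-:5]>>CN(C)C(=O)C[CH2:4][CH:9]=[C:3]=O.[N:7]#[N:5]`. As drawn, from left to right, this step is a Wolff rearrangement.

The reactant carries a dimethylamide group at one end of its chain. Two methylene carbons lead from that group to the ketone carbon C3, and C4 is the methylene bonded directly to C3. The other neighbour of C3 is C9, a carbon with one hydrogen and the diazo group. In that group N7 is bonded to C9 and carries the formal positive charge, while the terminal N5 carries the formal negative charge.

C9-N7 breaks, and N7 and N5 leave as dinitrogen, in which N7-N5 rises to a triple bond. C4-C3 breaks as well: C4 passes from C3 to C9, and C4-C9 forms. C3-C9 rises to a double bond. The organic product is a ketene: C3 stands between C9 and its oxygen with a double bond to each, and C9 bears C4 and one hydrogen.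

A barrier is counted from the reactant at its lowest located minimum; the structures are the gas-phase ones throughout, and a solvent model is laid on them in single-point calculations; the barriers told here are electronic energies, all at B3LYP-D3(BJ)/def2-SVP. For this step a barrier of 43.4 kcal/mol in a conductor-like polarizable continuum model of acetonitrile stands beside one of 44.0 kcal/mol in the SMD (solvation model based on density) continuum model of acetonitrile, and the shift is +0.6 kcal/mol. With 110 steps of this class counted, the barrier shifts by a median of +0.6 kcal/mol, in eight of ten steps by +0.3 kcal/mol to +0.8 kcal/mol; this step, itself counted, lies within that span. If a further step of this class is in question, the estimate of the barrier in the SMD model of acetonitrile is the value in the conductor-like model of acetonitrile plus 0.6 kcal/mol, the margin being 0.3 kcal/mol, the span's greatest distance from the median; the margin is on the shift alone, not on how true either model is. For the step at hand, 43.4 kcal/mol plus 0.6 kcal/mol gives 44.0 kcal/mol, the very value computed in the SMD model of acetonitrile, to the tenth; the barrier in the conductor-like model of acetonitrile, left as it is, lies 0.6 kcal/mol from the value computed in the SMD model of acetonitrile. On the same geometries the more reliable ωB97M-V/def2-TZVP puts this step's gas-phase barrier 10.1 kcal/mol lower than B3LYP-D3(BJ)/def2-SVP does.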